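Student: For `C=C1OC(=O)C2=C1O[C@H]1C[C@](C)(C[C@H](O)[C@@H]1[OH:9])C2=O.CC(C)[C:8](=O)[n+:2]1ccc(N2CCCC2)cc1.CC(=O)[O-:1]>>C=C1OC(=O)C2=C1O[C@H]1C[C@](C)(C[C@H](O)[C@@H]1[O:9][C:8](=O)C(C)C)C2=O.CC(=O)[OH:1].c1c[n:2]ccc1N1CCCC1`, how high does the barrier lie, and what do the changing bonds look like at the saddle point?

Tutor: The forecaster pictured one kinetic event on seeing these structures: O9 of the secondary alcohol would attack the activated carbonyl carbon C8, O1 of the acetate would remove H9, and the neutral pyrrolidinopyridine would leave. The forecaster was shown the drawings, the bonds that change, the method and the questions, and no number. It expected a tetrahedral arrangement at C8 with the proton in flight.

For the barrier, the forecaster reasoned that the reactants would lie together as a tight ion pair, with acetate held close to the cationic ring. Part of that stabilisation should be lost as O9 is brought to C8. Charge would be neutralised, however, and acetate should be a very strong base in the gas phase, so the proton should move early and assist the attack. The forecaster reasoned that the pyrrolidino group would donate electrons strongly into the ring, which would make the acyl pyridinium less electrophilic and the pyridine a poorer leaving group than a simple pyridine. The branched isobutyryl group and the ring neighbours of the secondary alcohol should add further cost. The forecaster concluded that these factors should fix the height of the barrier.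

The forecaster expected C8-N2 to be clearly stretched because the tetrahedral centre would expel a stabilised neutral leaving group. The forecaster reasoned that O9-H9 should be stretched too because alkoxide character would have to develop for attack on C8. It expected the proton to lie past the midpoint toward acetate.

Now the calculation. As drawn, the step is an acyl transfer from an acyl pyridinium ion to an alcohol, with a carboxylate taking the proton. The energies and structures rest on OrbMol v2 (a neural network potential). The potential was fitted to ωB97M-V with def2-TZVPD. Every electronic energy carries a correction from a small network trained on related steps at the potential's target DFT level. Energies are gas-phase electronic energy, measured from the minimum on the reactant side; at the reactant end the molecules form one complex.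

For the height of this step, the calculation arrives at an activation barrier of 8.2 kcal/mol. The blind forecast of 13.0 kcal/mol for the barrier came out 4.8 kcal/mol too high. Over the whole step there is a -13.6 kcal/mol reaction energy from one end of the path to the other, with the products together as one complex. Only one starting conformer and arrangement of the partners was followed.

Next come the bonds. GFN2-xTB gave the Wiberg bond orders. Take the two bonds that form, O9-C8 and H9-O1. The optimised transition state has O9-C8 of length 2.01 Å in the transition state and an H9-O1 distance of 1.10 Å at the saddle point. Alongside these stand a bond order of 0.30 for O9-C8 and a bond order of 0.57 for H9-O1. The product picture has O9-C8 at 1.37 Å at the product end of the path and an H9-O1 distance of 0.98 Å at the path's product end.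

Now the bond to the pyridine nitrogen, C8-N2, which breaks. The saddle point gives it a bond order of 0.85 for C8-N2 at the transition state. The computed distances are a C8-N2 distance of 1.46 Å at the path's start and a C8-N2 distance of 1.51 Å at the transition state. The guess of 1.85 Å for C8-N2 turned out 0.34 Å too long.

The remaining bond is O9-H9, which breaks as well. The saddle point gives it a bond order of 0.26 for O9-H9. Its computed distances are an O9-H9 distance of 1.01 Å at the reactant end of the path and an O9-H9 distance of 1.33 Å in the transition structure. The forecast of 1.30 Å for O9-H9 turned out 0.03 Å too short. Zero-point energy is missing from the electronic energies, while a hydrogen moves in this step. The drawing leaves out a hydrogen bond from a hydroxyl hydrogen that stays on its atom to a carbonyl oxygen (one bond from C8), present at the transition state and at the end. The path ends with the pyridine off the carbon, and a shallow adduct in between cannot be ruled out at the reference level.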